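Notes on this one, for later. The forecaster could see the two structures, the bonds that change, the level and the medium. It could see no number of the calculation: no energy, no length, no bond order, no charge.

The step as drawn: `COC[N:8]=[N+:5]=[N-:6].C[C:3](C)=[CH:2]CC#N>>COC[N:8]1[N:5]=[N:6][C:3](C)(C)[C@H:2]1CC#N`.

As drawn, from left to right, this step is a 1,3-dipolar cycloaddition of an azide to an alkene.

Partner A is `COC[N:8]=[N+:5]=[N-:6]`, which bears N5, N6 and N8, and partner B is `C[C:3](C)=[CH:2]CC#N`, which bears C2 and C3.

Reading the drawing first. In partner A, N8 carries the methoxymethyl group, N5 is the central nitrogen and N6 is the terminal one. In partner B, C3 bears two methyl groups, and C2 bears one hydrogen and the cyanomethyl group. The drawn double bond runs between C2 and C3. Two bonds form, N8-C2 and N6-C3, and a ring of five atoms closes: N8, N5, N6, C3 and C2. C2-C3 drops to a single bond, and N8-N5 drops to a single bond. The product is drawn with a double bond between N5 and N6. N8 ends up bonded to the methoxymethyl carbon, N5 and C2. C3 ends up bonded to two methyl carbons, N6 and C2. Every atom of both partners stays in the product, and the cyano group stands on the side chain as drawn.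

Now the forecast, from the structures alone. The forecaster reasoned that the cyano group would pull only weakly from one carbon away. It judged the alkene to be unactivated, and it thought the step should be intrinsically slow. It reasoned that the azide would have to distort and that this distortion would set the barrier. It guessed a figure for the barrier above the complex on that reasoning. The forecaster reasoned that C3 would become quaternary in the product under its two methyl groups. It expected N6-C3 to be the longer and the less developed of the two forming bonds at the transition state. It expected N8-C2 to be somewhat shorter, and it guessed a length for each. The forecaster concluded that the transition state would be central.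

Now the energies, and how high the climb goes. The setting, unless another is named: electronic energy, ωB97M-V/def2-TZVP//B3LYP-D3(BJ)/def2-SVP, the gas phase, with a barrier measured from the complex of the two partners. The calculation gives a 25.6 kcal/mol barrier above the complex of the two partners, in electronic energy at ωB97M-V/def2-TZVP//B3LYP-D3(BJ)/def2-SVP in the gas phase. The blind forecast of 24.0 kcal/mol for the barrier in electronic energy above the complex of the two partners at ωB97M-V/def2-TZVP//B3LYP-D3(BJ)/def2-SVP in the gas phase proved 1.6 kcal/mol too low, which counts as a hit. For the step as a whole there is a reaction energy of -29.5 kcal/mol between the minima at the two ends of the path, in electronic energy at ωB97M-V/def2-TZVP//B3LYP-D3(BJ)/def2-SVP in the gas phase. On the form of the path, the path runs in one stage.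

Next, the geometry of the saddle point, one forming bond at a time. The optimised structure has N8-C2 measuring 2.18 Å at the transition state. The forecast of 2.20 Å for N8-C2 proved 0.02 Å too long, which counts as a hit. Over at the dimethyl carbon, the same structure has N6-C3 measuring 2.15 Å. The forecast of 2.38 Å for N6-C3 proved 0.23 Å too long. In the finished ring the two bonds stand at N8-C2 measuring 1.46 Å at the product end of the path and N6-C3 measuring 1.50 Å.

What do the frontier orbitals look like? In the computed partners, A has the HOMO of partner A at -7.4 eV at B3LYP-D3(BJ)/def2-SVP and the LUMO of partner A at -0.9 eV at B3LYP-D3(BJ)/def2-SVP. Partner B has the HOMO of partner B at -7.1 eV at B3LYP-D3(BJ)/def2-SVP and the LUMO of partner B at -0.1 eV at B3LYP-D3(BJ)/def2-SVP. Across the two partners, the gap from the HOMO of partner B to the LUMO of partner A at B3LYP-D3(BJ)/def2-SVP, 6.2 eV, is smaller than the gap from the HOMO of partner A to the LUMO of partner B at B3LYP-D3(BJ)/def2-SVP, 7.2 eV.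

Then electron flow, with one convention to fix for everything below: the bond orders are of Wiberg's kind, in the IAO basis and the charges are IAO charges, at B3LYP-D3(BJ)/def2-SVP. On the nitrogen end of one new bond, the path shows -0.32 e on N8 at the reactant end of the path, then -0.24 e on N8 at the transition state. Its carbon partner shows -0.17 e on C2 at the reactant end of the path, then -0.10 e on C2 at the transition state. At the other new bond, the nitrogen end has -0.19 e on N6 at the reactant end of the path, then -0.18 e on N6 at the transition state. The carbon there has 0.05 e on C3 at the reactant end of the path, then 0.03 e on C3 at the transition state. Counted by partner, partner A has taken up 0.08 e of charge at the transition state, and partner B has given up 0.08 e of charge at the transition state.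

Last question: how far have the bonds come at the saddle point? The two new bonds carry a bond order of 0.30 for N8-C2 at the transition state and a bond order of 0.33 for N6-C3. Inside the partners, the bonds of the original molecules show a bond order of 1.42 for N8-N5, a bond order of 1.50 for C2-C3 and a bond order of 2.08 for N5-N6. N8-C2 has made 31% of its change in bond order, and N6-C3 has made 35% of its change in bond order. On average the two forming bonds stand at 33% of their change in bond order. The blind forecast that the transition state would be central does not hold: the transition state is early.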